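Groups at the reacting atoms first. In `COC(=O)N[c:3]1nc[cH:2][n:4][n:9]1`, C3 bears a nitrogen that also carries one hydrogen and a methoxycarbonyl group, which makes a methyl carbamate on the ring. C3 is bonded to N9, N9 to N4, and N4 to C2, which bears one hydrogen. In `c1cncc([C:1]#[CH:5])c1`, C1 bears a pyridine ring and C5 is the alkyne end, with one hydrogen. That pyridine ring is attached through a carbon with a single ring carbon between it and the ring nitrogen. The whole step as drawn: `COC(=O)N[c:3]1nc[cH:2][n:4][n:9]1.c1cncc([C:1]#[CH:5])c1>>COC(=O)N[c:3]1nc[cH:2][cH:5][c:1]1-c1cccnc1.[N:4]#[N:9]`. As drawn, from left to right, this step is a Diels-Alder reaction of a triazine or pyridazine with an alkyne in which dinitrogen leaves in the same kinetic step. From the saddle point the path followed at this level leads down to the aromatic ring and dinitrogen and passes the bicyclic adduct's geometry without stopping at a minimum.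

The left side holds two molecules: a six-membered triazine ring with three ring nitrogens and a carbamate substituent, and an alkyne with a pyridine ring on it. The right side holds two as well: dinitrogen, and a new pyridine ring with the carbamate substituent and the alkyne's pyridine ring on neighbouring carbons. Two bonds are new on the product side: C3-C1 and C2-C5 form. Two are gone: C3-N9 and N4-C2 break. N4 and N9 stay bonded to each other and make up the dinitrogen. C1 and C5 are triple-bonded in the alkyne and ring neighbours on the product side. The four labelled carbons C3, C1, C5 and C2 stand in that order in the product ring, which is closed by the ring carbon and ring nitrogen that the triazine carried between C2 and C3.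

Each reaction energy is taken between the separate, relaxed molecules of the two sides; the geometries come from B3LYP-D3(BJ)/def2-SVP and stay the same at both levels; the energies are electronic, in the gas phase. For this step the calculation gives a reaction energy of -88.1 kcal/mol at B3LYP/def2-SVP and of -96.3 kcal/mol at B3LYP-D3(BJ)/def2-SVP: a shift of -8.2 kcal/mol. Over 156 counted steps of this class, the median shift is -3.9 kcal/mol, with eight of ten between -5.6 kcal/mol and -2.8 kcal/mol; this step is among those counted and lies under that span. For a further step of this class, the estimate of the reaction energy at B3LYP-D3(BJ)/def2-SVP is the value at B3LYP/def2-SVP less 3.9 kcal/mol, usually to within 1.7 kcal/mol, that span's farthest reach from its median; it is the shift's spread that the margin measures: how near either level comes to the true value is another matter. This step by the rule: -88.1 kcal/mol less 3.9 kcal/mol comes to -92.0 kcal/mol, where B3LYP-D3(BJ)/def2-SVP gives -96.3 kcal/mol; 4.3 kcal/mol apart, outside the margin.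

How often such an estimate holds was counted on some computed cases of the class; for further cases it may hold less often.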